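`CC(C)[C:7]([CH:8]=[CH2:3])=[N+:2]=[N-:9]`

C3-N9 is the bond to be made, and C3-C8, C8-C7 and C7-N2 are the bonds whose drawn order changes, in `CC(C)[C:7]([CH:8]=[CH2:3])=[N+:2]=[N-:9]>>CC(C)[C:7]1=[CH:8][CH2:3][N:9]=[N:2]1`. The step drawn here, read from left to right, is a 1,5-electrocyclisation of a vinyldiazo compound to a 3H-pyrazole. The left side, `[CH2:3]=[CH:8][C:7](=[N+:2]=[N-:9])C(C)C`, is an open-chain molecule in which C7 bears the diazo group, with N2 bound to C7 and N9 at the end of the chain. N2 carries a formal positive charge and N9 a formal negative charge. The vinyl group is bound to C7 through C8, which holds one hydrogen, and it ends in C3, a methylene carbon. The isopropyl group also stands on C7. The right side, `CC(C)[C:7]1=[CH:8][CH2:3][N:9]=[N:2]1`, is a neutral five-membered ring of three carbons and two nitrogens. C3-N9 closes that ring, joining the end of the vinyl group to the end of the diazo group. C3-C8 drops to a single bond. C8-C7 rises to a double bond. C7-N2 drops to a single bond. Throughout this class one molecule becomes another; geometries, harmonic frequencies and energies are all computed at B3LYP-D3(BJ)/def2-SVP in the gas phase; a reaction energy here is the product side's energy less the reactant side's, taken between the reactant and the product, each at its lowest located minimum; free energies are for ideal gases at 298.15 K, each species at 1 atm. The electronic reaction energy of this step, -8.3 kcal/mol, becomes -6.3 kcal/mol in free energy: the correction amounts to +2.0 kcal/mol. The number of molecules stays the same, so translation and nearly all rotation carry over: the entropy term alone comes to +1.6 kcal/mol; the rest of the correction, +0.4 kcal/mol, is zero-point energy and thermal enthalpy. Over all 14,077 computed steps in which one molecule becomes another, whatever their class, none larger than 26 non-hydrogen atoms, 0.0 kcal/mol is the median correction, and from -1.7 kcal/mol to +2.8 kcal/mol lie four in five; for any such step of a class not counted here the electronic reaction energy stands as the estimate; margin 2.8 kcal/mol. Within the class, over 97 counted steps, the correction has its median at +1.8 kcal/mol; +1.0 kcal/mol to +2.4 kcal/mol holds four of five; this step's own correction lies inside that range. Knowing the class sharpens the estimate: add 1.8 kcal/mol to the electronic reaction energy of a further step to reach the one in free energy, margin 0.8 kcal/mol (how far that range reaches from its median); a margin here is on the correction alone, not on the reaction energy's own accuracy. On this step the coarser rule adds nothing: -8.3 kcal/mol against -6.3 kcal/mol computed, 2.0 kcal/mol apart, inside the coarser rule's margin of 2.8 kcal/mol. Worked with the class's median, -8.3 kcal/mol plus 1.8 kcal/mol comes to -6.5 kcal/mol, 0.2 kcal/mol from the computed -6.3 kcal/mol, inside the class's margin of 0.8 kcal/mol; on this step the class's rule is the closer of the two. With the geometries unchanged, a better level, ωB97M-V/def2-TZVP, gives this step an electronic reaction energy of -16.4 kcal/mol.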